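I start at the reactant end, with every bond still as drawn. The molecule is `C/[N:1]=[NH+:2]/[C:9](=C\[O-])[N:6]=[C:8]=O`. I read it atom by atom. N1 carries a methyl group and is double-bonded to N2. N2 bears a hydrogen and the formal positive charge, and it is joined to C9. C9 carries two further things: a double bond to a carbon that holds the negatively charged oxygen, and a single bond to N6. N6 opens the isocyanate group, double-bonded to C8, and C8 is double-bonded to its own oxygen. So this is an open chain running N1, N2, C9, N6, C8.

Now the product, `C[n:1]1[c:8](=O)[n:6][c:9](C=O)[nH:2]1`. Its ring holds five atoms, and they are the same five. The chain ends have been joined. I commit to that: N1-C8 forms, and it is the only new bond. Nothing breaks.

The drawing changes around it too. C8-N6 drops to a single bond. C9-N6 rises to a double bond. N1-N2 drops to a single bond. The side carbon on C9 ends as an aldehyde group, and the formal charges are gone.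

My questions, then. How long is the contact between the chain ends where the bond changes begin? Where on the path does the transition state sit? How high is it? Do the four bond changes in the forming ring come in one sweep or in separate phases?

I need conventions before any number. For the bonds: by bond order is meant the Wiberg bond order in the IAO basis, by charge the IAO charge. For the energies: what follows is electronic energy at B3LYP-D3(BJ)/def2-SVP in the gas phase wherever nothing else is named, with each barrier counted from the minimum at the reactant end of the path.

I look at the start of the stretch and keep my eye on the two chain ends. There, at 1% of the stretch of the path in which the bonds change the electronic energy at B3LYP-D3(BJ)/def2-SVP in the gas phase is 1.2 kcal/mol above the minimum at the reactant end of the path, with N1-C8 at 2.48 Å (bond order 0.12).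

Next I want the top. On its position, the transition state comes at 41% of the stretch of the path in which the bonds change. As a verdict on that, judged by how far the bond changes have come, the transition state is early.

How high is it? The saddle point stands for a barrier of 2.8 kcal/mol in electronic energy above the minimum at the reactant end of the path at B3LYP-D3(BJ)/def2-SVP in the gas phase. The single-point energy on the same geometries comes out as a barrier of 1.8 kcal/mol in electronic energy above the minimum at the reactant end of the path at ωB97M-V/def2-TZVP//B3LYP-D3(BJ)/def2-SVP in the gas phase.

Now the sequence of the four changes in the forming ring. I asked whether the ring bond and the shifts in the chain come apart. The computed bond orders settle it: along the path the bonds change in one stage.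

I still want a marker for the new bond itself. Following its bond order, N1-C8 reaches half of its change at 62% of the stretch of the path in which the bonds change.

One more look, on the product side of the top. What to watch is again the ring-closing contact, and where the energy stands against the starting minimum. In the calculation, at 77% of the stretch of the path in which the bonds change the electronic energy at B3LYP-D3(BJ)/def2-SVP in the gas phase is 5.5 kcal/mol below the minimum at the reactant end of the path, with N1-C8 at 1.67 Å (bond order 0.79).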